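`CC(C)(c1cccc(Cl)c1)[C:5]#[CH:2].C[S:8][OH:1]>>CC(C)(c1cccc(Cl)c1)/[CH:5]=[CH:2]/[S@:8](C)=[O:1]`

`CC(C)(Cl)[C:5]#[CH:2].C[S:8][OH:1]>>CC(C)(Cl)/[CH:5]=[CH:2]/[S@:8](C)=[O:1]`

Taken from left to right as drawn, the one reaction is a syn addition of a sulfenic acid to an alkyne over five centres, giving the vinyl sulfoxide and so is the other.

In both reactions the sulfenic acid is the same molecule, with a methyl group on S8, S8 bonded to O1 and O1 bonded to H1. In both, the alkyne ends in C2, which carries one hydrogen and is triply bonded to C5, and C5 is bonded to a carbon bearing two methyl groups. The left-hand side of each reaction holds these two separate molecules, the alkyne and the sulfenic acid. The right-hand side of each holds one molecule, the vinyl sulfoxide, in which the sulfur carrying the methyl group is joined to C2. The right-hand side has two bonds that the left-hand side lacks: C5-H1 and C2-S8. O1-H1 is gone. Between C5 and C2 the drawing shows a triple bond on the left-hand side and a double bond on the right-hand side; between sulfur and oxygen it shows a single bond on the left-hand side and a double bond on the right-hand side. The one group changed from one member to the other stands on the carbon bonded to C5: the 3-chlorophenyl member has a 3-chlorophenyl group there, the chloro member a chlorine atom. The group sits on none of the atoms whose bonds change: on each side of both reactions it stands on the neighbour of C5.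

Two reaction energies within 1.0 kcal/mol of each other are too close to call; otherwise the more negative one is named as the lower; gas phase and electronic energy are common to the four reaction energies; the same structures, those optimised at B3LYP-D3(BJ)/def2-SVP, are used at both levels; one definition serves both members: right-hand side less left-hand side, taken between the separate, relaxed molecules of the two sides.

At B3LYP-D3(BJ)/def2-SVP, -26.5 kcal/mol is computed as the reaction energy of the 3-chlorophenyl member, -28.5 kcal/mol as that of the chloro member; the chloro member's reaction energy is the lower of the two, by 2.0 kcal/mol.

For the reaction energy at ωB97M-V/def2-TZVP the calculation returns -31.3 kcal/mol for the 3-chlorophenyl member and -33.8 kcal/mol for the chloro member: the chloro member is lower in reaction energy by 2.5 kcal/mol.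

On paper, the chloro member's reaction forwards and the 3-chlorophenyl member's backwards add up to an exchange, whose energy is the chloro member's reaction energy less the 3-chlorophenyl member's.

On going from B3LYP-D3(BJ)/def2-SVP to ωB97M-V/def2-TZVP the reaction energy of the 3-chlorophenyl member shifts by -4.8 kcal/mol, the one of the chloro member by -5.3 kcal/mol; the difference between the two changes by 0.5 kcal/mol, from -2.0 kcal/mol to -2.5 kcal/mol.

Within the class (217 counted pairs from 172 reactions), signs aside, the median is 4.4 kcal/mol for a reaction energy's shift and 0.5 kcal/mol for a difference's change, and 1.2 kcal/mol bounds the change in eight pairs out of ten; for the 144 pairs that can be ranked at B3LYP-D3(BJ)/def2-SVP, the ranking at ωB97M-V/def2-TZVP is the same in 124, reversed in none and too close to call in 20; this pair was itself counted.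

In the case of one more pair from this class, estimate the difference at ωB97M-V/def2-TZVP by the one at B3LYP-D3(BJ)/def2-SVP; eight times out of ten the two lie within 1.2 kcal/mol; the ranking is kept in 124 of 144 ranked pairs; for a single reaction energy the median shift is 4.4 kcal/mol, two times the difference's 0.5 kcal/mol or more; agreement between the two settings is counted; the accuracy of either level is a separate matter.

For this pair the rule is off by 0.5 kcal/mol, a miss within the 1.2 kcal/mol that covers eight pairs in ten; at B3LYP-D3(BJ)/def2-SVP as at ωB97M-V/def2-TZVP, the lower reaction energy belongs to the chloro member.

How often such an estimate holds was counted on some computed cases of the class; for further cases it may hold less often.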